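The first thought on seeing `C/[CH:8]=[S+:9]/[O-:2].FC(F)(F)[C:4]#[CH:3]>>C[C@H:8]1[S:9][O:2][CH:3]=[C:4]1C(F)(F)F` goes to the five-membered ring that closes. As drawn, from left to right, this step is a 1,3-dipolar cycloaddition of a sulfine (a thiocarbonyl oxide) to an alkyne. Partner A is `C/[CH:8]=[S+:9]/[O-:2]`, which bears O2, C8 and S9, and partner B is `[CH:3]#[C:4]C(F)(F)F`, which bears C3 and C4.

The drawings can be read atom by atom. In partner A, C8 carries the methyl group and is joined by a double bond to S9, which bears the formal positive charge, and S9 is joined to O2, which bears the formal negative charge. In partner B, C3 carries a hydrogen and C4 carries the trifluoromethyl group, and the two carbons share a triple bond. C8-C4 and O2-C3 are the two bonds that form, and C8-S9 drops to a single bond. The drawn ring runs through C8, S9, O2, C3 and C4, with a double bond between C3 and C4.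

From these drawings the forecaster reasoned that C8 and O2 would act as the two termini of the dipole. It reasoned that the trifluoromethyl group should pull electron density out of the alkyne and make C4 the electrophilic end of the triple bond, but it probably mistook the end, as that group usually makes the far carbon, C3, the electrophilic one. The forecaster thought, probably mistakenly, that C8 would be the more nucleophilic terminus of partner A, a role that in a sulfine usually falls to the oxygen. It concluded that C8-C4 should be the further advanced of the two forming bonds and that O2-C3 should trail it. The forecaster argued that the methyl group on C8 and the trifluoromethyl group on C4 would both press on that forming bond and keep it from closing too tightly at the transition state. It expected the oxygen-carbon distance to be the longer of the two.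

The height of the climb called for a separate argument. The forecaster thought that an alkyne would be a stiffer and less willing partner than an alkene. It reasoned that a sulfine should be a fairly weak dipole with poor overlap at its oxygen end. It argued that the electron-poor alkyne should narrow the frontier gap and that the strongly exothermic ring closure should help. The forecaster concluded that the barrier should come from a balance of these opposing arguments. The forecaster judged that the strong exothermicity and the distances still above their final values would make the transition state central.

The discussion now passes to the calculation, and it concerns this one pair of partners and this one saddle point. The saddle point is a true one, with a single imaginary frequency of 423i cm-1. Two distances come next, each taken from the end of the path back to the saddle point. The path ends with a C8-C4 distance of 1.52 Å at the product end of the path, and the optimised saddle point has a C8-C4 distance of 2.35 Å at the transition state. The forecast of 2.20 Å for C8-C4 was 0.15 Å too short, which counts as a hit.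

The oxygen end of the ring is treated in the same way. The path ends there with an O2-C3 distance of 1.34 Å at the product end of the path, and the optimised saddle point has an O2-C3 distance of 2.02 Å at the transition state. The forecast of 2.35 Å for O2-C3 was 0.33 Å too long. The guess that the oxygen-carbon distance would be the longer of the two does not hold.

Energy is the next subject. Energies are given in electronic energy at ωB97M-V/def2-TZVP//B3LYP-D3(BJ)/def2-SVP in the gas phase, unless something else is named, and a barrier is counted from the separated molecules. The step as a whole has a reaction energy in electronic energy between the separate, relaxed molecules of the two sides at ωB97M-V/def2-TZVP//B3LYP-D3(BJ)/def2-SVP in the gas phase that comes to -59.7 kcal/mol. Reaching the saddle point asks for 9.9 kcal/mol of electronic energy to distort partner A into its transition-state shape at B3LYP-D3(BJ)/def2-SVP in the gas phase. Partner B calls for 10.7 kcal/mol of electronic energy to distort partner B into its transition-state shape at B3LYP-D3(BJ)/def2-SVP in the gas phase. The analysis then records an electronic interaction energy of -14.9 kcal/mol between the two distorted partners at the transition state at B3LYP-D3(BJ)/def2-SVP in the gas phase. One figure for the climb is a barrier in electronic energy above the separated molecules at B3LYP-D3(BJ)/def2-SVP in the gas phase that comes to 5.8 kcal/mol. The figure that this discussion takes as its reference is a barrier in electronic energy above the separated molecules at ωB97M-V/def2-TZVP//B3LYP-D3(BJ)/def2-SVP in the gas phase that comes to 16.3 kcal/mol. The blind forecast of 16.0 kcal/mol for the barrier in electronic energy above the separated molecules at ωB97M-V/def2-TZVP//B3LYP-D3(BJ)/def2-SVP in the gas phase was 0.3 kcal/mol too low, which counts as a hit.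

The look of the saddle point remains to be described. The charges are IAO charges and the bond orders are of Wiberg's kind, in the IAO basis, at B3LYP-D3(BJ)/def2-SVP. Along the path the bonds change in one stage. The optimised structure shows a C8-C4 bond order of 0.28 at the transition state and an O2-C3 bond order of 0.36. The bonds already present in the partners stand at a C8-S9 bond order of 1.40, a C4-C3 bond order of 2.46 and an S9-O2 bond order of 1.14. C8-C4 has covered 28% of the way to its product bond order, and O2-C3 has covered 30% of the way to its product bond order. At the transition state, O2-C3 and C8-C4 are about equally far along, with a synchronicity of 0.96 at the transition state. The two forming bonds have made 29% of their change in bond order on average at the transition state. The blind forecast that the transition state would be central does not hold: this is an early transition state.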